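`COC(=O)c1ccc([C@@H:6]([F:3])[CH2:9][SiH3:5])cc1`

Today we change one spot on the molecule and hold everything else fixed: the group on C6. Seven groups are tried there: 4-(methoxycarbonyl)phenyl, 3-fluorophenyl, tert-butyl, 2-fluorophenyl, 4-pyridyl, 4-(trifluoromethyl)phenyl and pentafluorophenyl.

Here is one of them as a reaction, with the reacting atoms numbered: `COC(=O)c1ccc([C@@H:6]([F:3])[CH2:9][SiH3:5])cc1>>COC(=O)c1ccc([CH:6]=[CH2:9])cc1.[F:3][SiH3:5]`. Keep this drawing in front of you and read the left side. C6 carries F3 and the group that varies. C6 is joined to C9, a methylene carbon, and C9 carries Si5 with its three hydrogens. The fluorine and the silicon therefore sit on neighbouring carbons.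

Now read the right side. What has changed? Si5-F3 forms. Si5-C9 breaks, and C6-F3 breaks. That makes one bond formed and two broken, and the fluorine leaves on silicon as a separate molecule, `F[SiH3]`. C9-C6 rises to a double bond. The organic part comes away as `C=Cc1ccc(C(=O)OC)cc1`. All seven members do this, and in all seven the four reacting atoms carry the same labels.

Where does the change sit relative to those atoms? The group is attached at C6, the carbon that gives up F3, and it touches neither C9 nor Si5 directly.

How do the seven sort as drawn? One stands apart: tert-butyl, `CC(C)(C)[C@@H:6]([F:3])[CH2:9][SiH3:5]`, puts a saturated carbon with three methyl groups on C6. The other six put a six-membered ring on C6. Five of those rings are all carbon. In 4-pyridyl, `[F:3][C@@H:6]([CH2:9][SiH3:5])c1ccncc1`, a nitrogen sits in the ring, opposite the ring carbon bound to C6. Among the all-carbon rings, 4-(methoxycarbonyl)phenyl and 4-(trifluoromethyl)phenyl each bear one group at that same opposite place. You can see the second in `F[C@H](C[SiH3])c1ccc(C(F)(F)F)cc1`. Then come the rings with fluorine. 2-fluorophenyl, `Fc1ccccc1[C@@H](F)C[SiH3]`, has its one fluorine on the ring atom next to the link, and 3-fluorophenyl, `Fc1cccc([C@H](F)C[SiH3])c1`, has one ring atom in between. Pentafluorophenyl, `Fc1c(F)c(F)c([C@@H](F)C[SiH3])c(F)c1F`, has fluorine on all five remaining ring carbons.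

How high is the climb for each? A word on the energies: energies are given in electronic energy at ωB97M-V/def2-TZVP//B3LYP-D3(BJ)/def2-SVP in the gas phase, unless something else is named, and a barrier is counted from the reactant at its lowest located minimum. Begin with the saturated group: the lowest barrier in electronic energy above the reactant at its lowest located minimum at ωB97M-V/def2-TZVP//B3LYP-D3(BJ)/def2-SVP in the gas phase in the series is 29.6 kcal/mol, for the tert-butyl member. Now put two ring members side by side: the barrier in electronic energy above the reactant at its lowest located minimum at ωB97M-V/def2-TZVP//B3LYP-D3(BJ)/def2-SVP in the gas phase for the 4-(methoxycarbonyl)phenyl member, 31.0 kcal/mol, and that for the 3-fluorophenyl member, 30.7 kcal/mol, are about the same. Another pair sets fluorine next to the link beside a ring nitrogen: the barrier in electronic energy above the reactant at its lowest located minimum at ωB97M-V/def2-TZVP//B3LYP-D3(BJ)/def2-SVP in the gas phase for the 2-fluorophenyl member, 30.8 kcal/mol, and that for the 4-pyridyl member, 31.5 kcal/mol, are about the same. The remaining pair sets five ring fluorines beside the trifluoromethyl group: the barrier in electronic energy above the reactant at its lowest located minimum at ωB97M-V/def2-TZVP//B3LYP-D3(BJ)/def2-SVP in the gas phase for the pentafluorophenyl member, 32.2 kcal/mol, is higher than that for the 4-(trifluoromethyl)phenyl member, 30.7 kcal/mol. The seven barriers span a range of 2.6 kcal/mol between the lowest and the highest value of the barrier in electronic energy above the reactant at its lowest located minimum at ωB97M-V/def2-TZVP//B3LYP-D3(BJ)/def2-SVP in the gas phase in the series.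

What does the saddle point look like? One note on terms before you look: charges are IAO charges and bond orders are Wiberg bond orders in the IAO basis, at B3LYP-D3(BJ)/def2-SVP. On the position of the saddle point along the path, the transition state is central in all seven members. Take two members with very different groups on C6 and look at the three bonds. In the tert-butyl case the optimised structure has lengths of 1.87 Å for Si5-F3 and 2.09 Å for Si5-C9 and 1.97 Å for C6-F3 at the transition state of the tert-butyl member. The pentafluorophenyl case shows lengths of 1.89 Å for Si5-F3 and 2.09 Å for Si5-C9 and 1.92 Å for C6-F3 at the transition state of the pentafluorophenyl member. And the 4-pyridyl case shows lengths of 1.88 Å for Si5-F3 and 2.08 Å for Si5-C9 and 1.92 Å for C6-F3 at the transition state of the 4-pyridyl member.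

Which of the two breaking bonds has come further? Ask it of each of these three. At the transition state of the tert-butyl member, Si5-C9 is less advanced than C6-F3. In the next case, C6-F3 is further along than Si5-C9 at the transition state of the pentafluorophenyl member. For the ring with nitrogen, C6-F3 is further along than Si5-C9 at the transition state of the 4-pyridyl member.

What about C6 itself, the carbon that gives up its fluorine? In the tert-butyl case you find C6 with a charge of 0.19 e at the reactant end of the path for the tert-butyl member and then C6 with a charge of 0.14 e at the transition state of the tert-butyl member. Now look at the ring with five fluorines, where the calculation has C6 with a charge of 0.19 e at the reactant end of the path for the pentafluorophenyl member and then C6 with a charge of 0.11 e at the transition state of the pentafluorophenyl member.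

Now turn to the two sides of the reaction, taken as separate molecules. For the saturated group the calculation has a reaction energy of -11.4 kcal/mol in electronic energy between the separate, relaxed molecules of the two sides at ωB97M-V/def2-TZVP//B3LYP-D3(BJ)/def2-SVP in the gas phase for the tert-butyl member. Fluorine next to the link brings a reaction energy of -13.6 kcal/mol in electronic energy between the separate, relaxed molecules of the two sides at ωB97M-V/def2-TZVP//B3LYP-D3(BJ)/def2-SVP in the gas phase for the 2-fluorophenyl member. With one ring atom in between, there is a reaction energy of -14.2 kcal/mol in electronic energy between the separate, relaxed molecules of the two sides at ωB97M-V/def2-TZVP//B3LYP-D3(BJ)/def2-SVP in the gas phase for the 3-fluorophenyl member. The ester group stands at a reaction energy of -14.2 kcal/mol in electronic energy between the separate, relaxed molecules of the two sides at ωB97M-V/def2-TZVP//B3LYP-D3(BJ)/def2-SVP in the gas phase for the 4-(methoxycarbonyl)phenyl member. The ring nitrogen comes with a reaction energy of -15.0 kcal/mol in electronic energy between the separate, relaxed molecules of the two sides at ωB97M-V/def2-TZVP//B3LYP-D3(BJ)/def2-SVP in the gas phase for the 4-pyridyl member. The trifluoromethyl group comes with a reaction energy of -15.0 kcal/mol in electronic energy between the separate, relaxed molecules of the two sides at ωB97M-V/def2-TZVP//B3LYP-D3(BJ)/def2-SVP in the gas phase for the 4-(trifluoromethyl)phenyl member. Five ring fluorines give a reaction energy of -15.1 kcal/mol in electronic energy between the separate, relaxed molecules of the two sides at ωB97M-V/def2-TZVP//B3LYP-D3(BJ)/def2-SVP in the gas phase for the pentafluorophenyl member.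

Does the reaction energy go along with the barrier here?

Among the seven members, in every pair that differs in both, the lower barrier in electronic energy above the reactant at its lowest located minimum at ωB97M-V/def2-TZVP//B3LYP-D3(BJ)/def2-SVP in the gas phase goes with the higher reaction energy between the separate, relaxed molecules of the two sides; in three further pairs the barrier differs though the reaction energy does not.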